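How high is the barrier of `COC(OC)/[N:3]=[CH:9]/[CH:6]=[C:8](/C)[CH3:1]>>COC(OC)[NH:3]/[CH:9]=[CH:6]\[C:8](C)=[CH2:1]`, and how far does that number differ from one level of theory to the next?

Let us start with the bonds. The N3-H1 bond has to form and the C1-H1 bond has to break: H1 leaves the methyl carbon C1 and ends up on the imine nitrogen N3. The chain between those two atoms has to rearrange as well. In the drawn structures, C1-C8 rises to a double bond, C8-C6 drops to a single bond, C6-C9 rises to a double bond, and C9-N3 drops to a single bond. N3 keeps its carbon with the two methoxy groups on both sides of the arrow, and C8 keeps its other methyl group.

The step drawn here, read from left to right, is a [1,5] sigmatropic shift of hydrogen from a methyl group, cis to the imine carbon and facing the lone pair of nitrogen, to the nitrogen of a 1-azadiene, giving a dienamine.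

That leaves two open questions. How high is the saddle point of this step? And what number does each other level give for it?

The saddle point and the minima on both sides were optimised at B3LYP-D3(BJ)/def2-SVP, and each other level named here is a single point on those structures.

Here the level is B3LYP-D3(BJ)/def2-SVP in the gas phase, energies are told in electronic energy and a barrier is measured from the reactant at its lowest located minimum, save where something else is named.

For H1 to pass from C1 to N3, the calculation finds a barrier of 26.0 kcal/mol in electronic energy above the reactant at its lowest located minimum at B3LYP-D3(BJ)/def2-SVP in the gas phase. Setting the two ends of the step side by side, we have a reaction energy that comes to 1.7 kcal/mol in electronic energy between the reactant and the product, each at its lowest located minimum at B3LYP-D3(BJ)/def2-SVP in the gas phase.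

Now take the same functional with a second basis set. The step then shows a barrier of 28.3 kcal/mol in electronic energy above the reactant at its lowest located minimum at B3LYP-D3(BJ)/def2-TZVP//B3LYP-D3(BJ)/def2-SVP in the gas phase. Its two ends give a reaction energy that comes to 2.3 kcal/mol in electronic energy between the reactant and the product, each at its lowest located minimum at B3LYP-D3(BJ)/def2-TZVP//B3LYP-D3(BJ)/def2-SVP in the gas phase. Set against B3LYP-D3(BJ)/def2-SVP, B3LYP-D3(BJ)/def2-TZVP//B3LYP-D3(BJ)/def2-SVP raises the barrier, counted from the reactant at its lowest located minimum, by 2.3 kcal/mol; both barriers are in electronic energy in the gas phase.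

Let us return to the first basis set and change the functional. That choice brings a barrier of 27.0 kcal/mol in electronic energy above the reactant at its lowest located minimum at ωB97X-D/def2-SVP//B3LYP-D3(BJ)/def2-SVP in the gas phase. For the two ends, we get a reaction energy that comes to 1.1 kcal/mol in electronic energy between the reactant and the product, each at its lowest located minimum at ωB97X-D/def2-SVP//B3LYP-D3(BJ)/def2-SVP in the gas phase. Set against B3LYP-D3(BJ)/def2-SVP, ωB97X-D/def2-SVP//B3LYP-D3(BJ)/def2-SVP moves the barrier, counted from the reactant at its lowest located minimum, by 1.0 kcal/mol: the two values count as about the same; both barriers are in electronic energy in the gas phase.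

Next comes another functional, paired with the second basis set. This pairing yields a barrier of 26.3 kcal/mol in electronic energy above the reactant at its lowest located minimum at PBE0-D3(BJ)/def2-TZVP//B3LYP-D3(BJ)/def2-SVP in the gas phase. Its figure for the two ends is a reaction energy that comes to 2.2 kcal/mol in electronic energy between the reactant and the product, each at its lowest located minimum at PBE0-D3(BJ)/def2-TZVP//B3LYP-D3(BJ)/def2-SVP in the gas phase. Set against B3LYP-D3(BJ)/def2-SVP, PBE0-D3(BJ)/def2-TZVP//B3LYP-D3(BJ)/def2-SVP moves the barrier, counted from the reactant at its lowest located minimum, by 0.3 kcal/mol: the two values count as about the same; both barriers are in electronic energy in the gas phase.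

One level remains, with a functional and a basis set of its own. It gives a barrier of 31.0 kcal/mol in electronic energy above the reactant at its lowest located minimum at M06-2X/6-31G(d)//B3LYP-D3(BJ)/def2-SVP in the gas phase. The two ends stand at a reaction energy that comes to 4.3 kcal/mol in electronic energy between the reactant and the product, each at its lowest located minimum at M06-2X/6-31G(d)//B3LYP-D3(BJ)/def2-SVP in the gas phase. Set against B3LYP-D3(BJ)/def2-SVP, M06-2X/6-31G(d)//B3LYP-D3(BJ)/def2-SVP raises the barrier, counted from the reactant at its lowest located minimum, by 5.0 kcal/mol; both barriers are in electronic energy in the gas phase.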